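Three bonds are at stake in `O=[N+]([O-])c1ccc(C[CH2:6][C:7](=O)[CH:1]=[N+:3]=[N-:9])cc1>>[N:9]#[N:3].O=[N+]([O-])c1ccc(C[CH2:6][CH:1]=[C:7]=O)cc1`: C6-C1 is to be made, while C6-C7 and C1-N3 are to be broken. As drawn, from left to right, this step is a Wolff rearrangement.

On the left stands a single molecule, a diazo ketone. Its carbonyl carbon C7 is bonded to C6 on one side and to C1 on the other. C1 bears one hydrogen and the diazo group, in which N3 carries the formal positive charge and N9 the formal negative charge. C6 is a methylene carbon; a second methylene joins it to a benzene ring, and that ring has a nitro group para to the chain.

On the right stand two molecules. One is dinitrogen, made of N3 and N9 alone, with N3-N9 drawn as a triple bond where the left side draws a double bond; neither atom carries a formal charge there. The other is a ketene. Its new bond C6-C1 ties the chain directly to C1, and C7 no longer has C6 as a neighbour. C7-C1 rises to a double bond. C7, an interior chain atom on the left, is the terminal carbon of the chain on the right, with C1 standing between it and C6.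

The two reaction energies told here are taken between the separate, relaxed molecules of the two sides, as the product side's energy less the reactant side's; in this class one molecule becomes two; the level is B3LYP-D3(BJ)/def2-SVP in the gas phase, for geometries and harmonic frequencies too; each species counts as an ideal gas at 1 atm, 298.15 K. A correction of -12.9 kcal/mol leads from this step's reaction energy of -20.5 kcal/mol in electronic energy to -33.4 kcal/mol in free energy. The entropy term alone comes to -11.0 kcal/mol: two molecules move and turn freely where one did, and what was vibration is now free motion; zero-point energy and thermal enthalpy make up the other -1.9 kcal/mol of the correction. Leaving the class aside and counting all 8,144 computed steps in which one molecule becomes two, none larger than 24 non-hydrogen atoms, the corrections centre on a median of -15.1 kcal/mol, with four in five between -17.1 kcal/mol and -13.3 kcal/mol; for a step whose class is not counted, that gives: electronic reaction energy less 15.1 kcal/mol, margin 2.0 kcal/mol. That margin comes from the steps counted, most of which lose a small molecule, and does not hold for every class: many steps that split a molecule take off about 18 kcal/mol. In this class by itself 110 steps are counted: a median correction of -12.7 kcal/mol, with four in five from -13.3 kcal/mol to -12.1 kcal/mol; this step lies inside that range. Knowing the class sharpens the estimate: take 12.7 kcal/mol off the electronic reaction energy of a further step to reach the one in free energy, margin 0.6 kcal/mol, as far as that range reaches from the median; such a margin covers the correction alone and says nothing of how accurate either reaction energy is. Here the rule by the count of molecules yields -35.6 kcal/mol and the calculation -33.4 kcal/mol: a gap of 2.2 kcal/mol, outside that rule's margin of 2.0 kcal/mol. The class's rule on this step: -20.5 kcal/mol less 12.7 kcal/mol gives -33.2 kcal/mol, 0.2 kcal/mol from the computed -33.4 kcal/mol, inside the class's margin of 0.6 kcal/mol; of the two the class's rule lands nearer. B3LYP-D3(BJ)/def2-SVP puts this step's electronic reaction energy too high: on the same geometries ωB97M-V/def2-TZVP gives -31.7 kcal/mol.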